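Which groups sit on or next to the reacting atoms in `[CH:7]#[N+:2][O-:3].FC(F)(F)[N:9]=[CH2:4]>>FC(F)(F)[N:9]1[CH:7]=[N:2][O:3][CH2:4]1`? The step drawn here, read from left to right, is a 1,3-dipolar cycloaddition of a nitrile oxide to an imine.

What does the nitrile oxide bring? It is a chain of three atoms: C7, N2 and O3. C7 carries one hydrogen and no other substituent, and a triple bond joins it to N2. N2 bears a formal positive charge, and O3, at the other end of the chain, bears a formal negative charge.

What does the imine bring? A double bond joins N9 to C4. C4 is a methylene end with two hydrogens. N9 bears the trifluoromethyl group, so the carbon next to N9 holds three fluorines. No other group stands on either atom of the double bond.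

Which new bonds join the two molecules? Two bonds form, each between an end of the nitrile oxide and an atom of the imine: C7-N9 forms, and O3-C4 forms.

What becomes of the bonds already there? C7-N2, a triple bond in the reactant, is a double bond in the product. N9-C4 drops to a single bond. N2-O3 is drawn as a single bond on both sides.

What is new in the product? It is a neutral five-membered ring, closed by the two new bonds, and the formal charges on N2 and O3 are gone. N9 now has bonds to C7 and C4 and still bears the trifluoromethyl group. C4 is a ring methylene between N9 and O3, and C7 keeps its hydrogen.

Geometries from B3LYP-D3(BJ)/def2-SVP; on them electronic energies in the gas phase, barriers from the separated molecules. +3.2 kcal/mol: by so much this step's barrier moves from B3LYP-D3(BJ)/def2-SVP, 8.7 kcal/mol, to ωB97M-V/def2-TZVP, 11.9 kcal/mol. Its class, 50 steps computed alike, has a median of +4.3 kcal/mol for that change, with eight of ten from +3.3 kcal/mol to +5.4 kcal/mol: this step lies under the lower end of that span. Add the class's median to a barrier at B3LYP-D3(BJ)/def2-SVP: in eight of ten or more of these steps the sum lay within 1.1 kcal/mol of the barrier at ωB97M-V/def2-TZVP; on a next step of the class allow for as much. This step's own sum, 13.0 kcal/mol, misses its barrier at ωB97M-V/def2-TZVP by 1.1 kcal/mol: within the allowance; that allowance is the span's longer side: a step can lie beyond the nearer end of the span and within the allowance; taken as it is, the barrier at B3LYP-D3(BJ)/def2-SVP misses that at ωB97M-V/def2-TZVP by 3.2 kcal/mol; this step is one of the 50 steps counted.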